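Let us start with what the forecaster had in front of it. It could see the structures, the bonds that change, the level, the medium and the question asked; it could see no number of the calculation. You are now in the same seat, and this is the reaction as drawn: `[H]/N=[CH:2]\C.C=[CH:3][O:8]C(N)=O>>NC(=O)[OH:8].[H]/N=[C:2](\C)[CH:3]=C`. Partner A is `[H]/N=[CH:2]\C`, which bears C2 and H2, and partner B is `C=[CH:3][O:8]C(N)=O`, which bears C3 and O8. Read the drawing with me. C2 is the imine carbon, and it bears a methyl group as well as H2. C3 is the vinyl carbon that bears O8, and O8 links it to a carbonyl carbon that also carries an amino group. Two bonds form, C2-C3 and O8-H2, and two break, C2-H2 and C3-O8. At the transition state the reacting atoms form a ring of four atoms.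

What would someone reason from that alone? The forecaster reasoned that closing a ring of C2, H2, O8 and C3 would be orbitally disfavoured. It judged that this penalty would be built into the four-centre geometry, and it argued that no help from the methyl group or the amino nitrogen could remove it. The step itself was expected to be mildly downhill. The forecaster concluded that the barrier would be set by the ring penalty.

And the geometry? The forecaster reasoned that a hydrogen passing between carbon and oxygen would be partway over at the saddle point, and that C2-H2 would be stretched to match. The forecaster expected C3-O8 to be the heaviest bond to break, and it thought that bond would lengthen strongly yet stop short of rupture. The saddle point should sit midway along the path, with the hydrogen partway over and C2-C3 partly formed. The forecaster concluded that this transition state would be central, and it expected neither an early nor a late one.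

Now to the calculation. For everything that comes, energies are given in electronic energy at B3LYP-D3(BJ)/def2-SVP in the gas phase, unless something else is named, and a barrier is counted from the separated molecules. How high is the climb? Start with a barrier in electronic energy above the separated molecules at M06-2X/def2-TZVP//B3LYP-D3(BJ)/def2-SVP in the gas phase that comes to 93.5 kcal/mol. Beside it stands a barrier in electronic energy above the separated molecules at ωB97M-V/def2-TZVP//B3LYP-D3(BJ)/def2-SVP in the gas phase that comes to 93.0 kcal/mol. What do the partners pay, and what do they get back? The 80.4 kcal/mol of electronic energy to distort partner A, the 39.3 kcal/mol of electronic energy to distort partner B and the electronic interaction energy of -35.6 kcal/mol between them add up to the barrier of 84.1 kcal/mol in electronic energy above the separated molecules at B3LYP-D3(BJ)/def2-SVP in the gas phase. The blind forecast of 52.0 kcal/mol for the barrier in electronic energy above the separated molecules at B3LYP-D3(BJ)/def2-SVP in the gas phase lies 32.1 kcal/mol under the calculated value.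

Which partner pays the dearer bill? The electronic distortion energy of partner A at B3LYP-D3(BJ)/def2-SVP in the gas phase, 80.4 kcal/mol, is larger than that of partner B, 39.3 kcal/mol. And how do the frontier orbitals line up? The gap from the HOMO of partner B to the LUMO of partner A at B3LYP-D3(BJ)/def2-SVP, 6.7 eV, is smaller than the gap from the HOMO of partner A to the LUMO of partner B at B3LYP-D3(BJ)/def2-SVP, 7.3 eV.

Turn now to the ring itself. For the carbon-hydrogen bond that has to break, you read C2-H2 at 1.10 Å at the reactant end of the path and then C2-H2 at 1.83 Å at the transition state. The forecast of 1.40 Å for C2-H2 is 0.43 Å shorter than the calculated value. What of the bond from C3 to O8? The calculation has C3-O8 at 1.37 Å at the reactant end of the path and then C3-O8 at 1.54 Å at the transition state. The forecast of 1.95 Å for C3-O8 is 0.41 Å longer than the calculated value. The two bonds that form complete the ring. The optimised saddle point has C2-C3 at 2.11 Å and O8-H2 at 1.02 Å. The path then ends with C2-C3 at 1.48 Å at the product end of the path and O8-H2 at 0.99 Å.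

Lengths alone leave you comparing unlike bonds, and you want a common measure. From here on, bond orders are Wiberg bond orders in the IAO basis and charges are IAO charges. Compare the pairs: the bond order of C3-O8 at the transition state, 0.73, is larger than that of C2-H2, 0.14, and the bond order of C2-C3 at the transition state, 0.40, is smaller than that of O8-H2, 0.67.

Follow the hydrogen in transit. You find 0.14 e on H2 at the reactant end of the path and then 0.35 e on H2 at the transition state. The carbon it leaves shows 0.08 e on C2 at the reactant end of the path and then -0.06 e on C2 at the transition state. Does charge pass between the molecules? Partner A has given up 0.03 e of charge at the transition state, and partner B has taken up 0.03 e of charge at the transition state.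

How far has each bond come? C2-H2 has covered 85% of the way to its product bond order at the transition state, and C3-O8 has covered 28% of the way to its product bond order. For the other pair, O8-H2 has covered 91% of the way to its product bond order, and C2-C3 has covered 37% of the way to its product bond order. The four forming and breaking bonds have made 60% of their change in bond order on average.

And the sequence along the way? Along the path C2-H2 changes before C3-O8, and along the path O8-H2 changes before C2-C3. Along the path the bonds change in one stage. The blind forecast that the transition state would be central does not hold: this is a late transition state.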